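Question: for the exo cycloaddition of `CO[c:8]1[cH:6][cH:1]o[cH:9]1` to `[CH2:5]=[C:4](C)[N+](=O)[O-]`, how high is the barrier at each of the levels applied to one set of optimised structures?

At the saddle point the reacting atoms form a ring of six atoms: C1, C6, C8 and C9 come from the furan, C4 and C5 from the nitroalkene. The labelled reaction is `CO[c:8]1[cH:6][cH:1]o[cH:9]1.C[C:4]([N+](=O)[O-])=[CH2:5]>>CO[C:8]1=[CH:6][C@H:1]2O[C@@H:9]1[C@:4](C)([N+](=O)[O-])[CH2:5]2`. Reading the drawn structures, two new bonds close this ring. C1-C5 forms between the unsubstituted carbon next to the ring oxygen and the methylene end of the alkene. C9-C4 forms between the furan carbon that stands beside the methoxy-bearing C8 and the alkene carbon that carries the methyl group and the nitro group. Inside the furan, C1-C6 drops to a single bond, C8-C9 drops to a single bond, and C6-C8 rises to a double bond. In the alkene, C5-C4 drops to a single bond. The product `COC1=C[C@@H]2C[C@@](C)([N+](=O)[O-])[C@H]1O2` is an oxygen-bridged bicycle in which the methoxy group remains on the new double bond.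

The saddle point and the minima on both sides were optimised at B3LYP-D3(BJ)/def2-SVP in the gas phase; every other level is a single point on those structures. Two things are open. How high is the barrier at the level of the geometries, and what do the other two levels give for it? What does each level give for the reaction energy?

A convention comes before any energy: unless something else is named, an energy here is an electronic energy at B3LYP-D3(BJ)/def2-SVP in the gas phase, and a barrier is counted from the separated molecules.

For the barrier, taking the levels by name, keeping the structures of the saddle point and of the minima on both sides as B3LYP-D3(BJ)/def2-SVP gave them, the barrier in electronic energy above the separated molecules in the gas phase is 12.3 kcal/mol at B3LYP-D3(BJ)/def2-SVP, 11.3 kcal/mol at B3LYP-D3(BJ)/6-31G(d) and 12.6 kcal/mol at M06-2X/6-31G(d).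

Now the reaction energies, in the same order of levels. At the level of the geometries the calculation finds a reaction energy of -16.5 kcal/mol in electronic energy between the separate, relaxed molecules of the two sides at B3LYP-D3(BJ)/def2-SVP in the gas phase. The next single point yields a reaction energy of -18.1 kcal/mol in electronic energy between the separate, relaxed molecules of the two sides at B3LYP-D3(BJ)/6-31G(d)//B3LYP-D3(BJ)/def2-SVP in the gas phase. The remaining single point comes out with a reaction energy of -22.7 kcal/mol in electronic energy between the separate, relaxed molecules of the two sides at M06-2X/6-31G(d)//B3LYP-D3(BJ)/def2-SVP in the gas phase.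

There remains the shift of the barrier against the level of the geometries: in electronic energy in the gas phase, the change from B3LYP-D3(BJ)/def2-SVP to M06-2X/6-31G(d)//B3LYP-D3(BJ)/def2-SVP moves the barrier, counted from the separated molecules, by 0.3 kcal/mol, which counts as about the same.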